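The forecaster reasoned, on seeing the two structures, that a carbon-hydrogen bond of the small hydrocarbon would add across the two carbon ends of the dipole in a single cyclic event. It reasoned that this bond should be strong and unactivated, so that stretching it would cost energy well before the new bonds could pay anything back. The forecaster thought the two methyl groups on one terminus would make the approach of the incoming carbon harder. The forecaster argued that the hydroxyl group on the other terminus would push electron density into its carbon, and that this would weaken that carbon's appetite for the hydrogen. The barrier was therefore expected to stand above those of ordinary dipolar cycloadditions. As the reactants would have to be deformed before any stabilisation was felt, the forecaster pictured a saddle point midway in geometry. The breaking bond to hydrogen should be clearly stretched there, and the forming bond to hydrogen was expected to be still the longer of the two.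

Now let us put the drawings on the board and go through them with the computed values. To fix our names, partner A is `C[C-:7](C)/[NH+:3]=[CH:2]\O`, which bears C2, N3 and C7, and partner B is `[CH4:6]`, which bears H6 and C6. In the drawing C7 carries the formal negative charge and two methyl groups, N3 carries the formal positive charge, and C2 carries the hydroxyl group. On the product side we read the bookkeeping straight off: C7-C6 forms, C2-H6 forms, and C6-H6 breaks. The nitrogen ends up as a plain amine between two saturated carbons.

We begin with the hydrogen, which has to travel from one carbon to the other. The optimised saddle point has a C2-H6 distance of 1.34 Å at the transition state, against a C2-H6 distance of 1.11 Å at the product end of the path. On this contact, the blind forecast of 1.45 Å for C2-H6 at the transition state is 0.11 Å longer than the calculated value and counts as a hit. We turn next to the bond that methane gives up. It starts from a C6-H6 distance of 1.10 Å at the reactant end of the path, and the calculation finds a C6-H6 distance of 1.47 Å at the transition state. The forecast of 1.35 Å for C6-H6 is 0.12 Å shorter than the calculated value and counts as a hit. The guess that the forming bond to hydrogen would be the longer of the two does not hold, however: at the saddle point it is the shorter. The carbon-carbon contact completes the geometry, with a C7-C6 distance of 2.59 Å. What moves at the saddle point is told by a single imaginary frequency of 1291i cm-1, and of the stretching of the three forming and breaking bonds in the imaginary mode, C7-C6 makes up 0%.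

Distances tell us where the atoms are; for how much bonding there is we need another measure. For what comes now, the charges are IAO charges and the bond orders are of Wiberg's kind, in the IAO basis, at B3LYP-D3(BJ)/def2-SVP. In these terms C2-H6 has covered 54% of the way to its product bond order at the transition state, and C6-H6 has covered 54% of the way to its product bond order. For the carbon-carbon bond, C7-C6 has covered 31% of the way to its product bond order. Over the whole set, the three forming and breaking bonds have made 47% of their change in bond order on average. Where that places the saddle point along the way is our next question: the blind forecast that the transition state would be central holds: the saddle point is central.

That leaves the height of the climb. One convention before we write it down: energies are given in electronic energy at ωB97M-V/def2-TZVP//B3LYP-D3(BJ)/def2-SVP in the gas phase, unless something else is named, and a barrier is counted from the separated molecules. For this addition of methane we arrive at a 28.9 kcal/mol barrier in electronic energy above the separated molecules at ωB97M-V/def2-TZVP//B3LYP-D3(BJ)/def2-SVP in the gas phase. Set against that height, the blind forecast of 45.0 kcal/mol for the barrier in electronic energy above the separated molecules at ωB97M-V/def2-TZVP//B3LYP-D3(BJ)/def2-SVP in the gas phase lies 16.1 kcal/mol over the calculated value.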